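In `COc1cccc([C:1]2=[CH:9][CH2:2][S:3](=O)(=O)[C@@H:4]2C)c1>>COc1cccc(/[C:1]([CH:9]=[CH2:2])=[CH:4]/C)c1.O=[S:3]=O`, the groups on the reacting atoms can be read straight from the drawing. C4 carries a methyl group and one hydrogen, and it is a stereocentre. C1, its neighbour, carries a methoxyphenyl ring, with the methoxy group meta to the point of attachment. C9 carries one hydrogen and is joined to C1 by the double bond of the starting ring. C2 is a plain methylene between C9 and S3. S3 carries two oxygens and is bonded to both C2 and C4. The starting material is a cyclic sulfone with five atoms in its ring: four carbons and one sulfur.

In the reaction, the C2-S3 and C4-S3 bonds break, and S3 leaves with its two oxygens as sulfur dioxide. On the carbon side, C9-C1 drops to a single bond, while C2-C9 and C1-C4 each rise to a double bond. The ring is gone, and what remains is an open-chain diene: C2 is now a terminal methylene, and C4 bears its methyl group and one hydrogen on the new double bond to C1.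

For this reaction's class there is a card (the numbers of one class's reactions, counted together), made from 36 reactions that we computed ourselves; as drawn, each is a cheletropic loss of sulfur dioxide from a 3-sulfolene to a diene; without exception they start from a 2-methyl-3-sulfolene with a group at position 3, or a 2-phenyl-3-sulfolene with a group at position 3 or 4; of each the card counts the path that forms the new stereogenic double bond in the (E) form. A barrier counts from the minimum at the reactant end of the path; all energies are electronic, at ωB97M-V/def2-TZVP//B3LYP-D3(BJ)/def2-SVP in the gas phase. The card's median barrier is 36.9 kcal/mol, and eight of ten of its barriers lie between 29.6 kcal/mol and 38.4 kcal/mol. The card's test on itself: each member is left out in turn and given the median of the others; the mean absolute error is 2.7 kcal/mol, and 53% of the estimates lie within two kcal/mol. For this reaction, left out of the count, the card says 36.9 kcal/mol. 37.9 kcal/mol is the barrier from this reaction's own calculation. That lies inside the span of the card's middle eight tenths. The estimate missed by 1.0 kcal/mol, too low; that is smaller than the card's mean error of 2.7 kcal/mol. The card tells the two breaking bonds by their length: in each of its reactions the shorter one and the longer one; at the saddle point, the shorter breaking bond (C4-S3 here) measures 2.13 Å to 2.29 Å in eight of ten of the card's reactions, 2.22 Å by the card's estimate and 2.21 Å in the calculation; the longer breaking bond (C2-S3 here) measures 2.41 Å to 2.49 Å in eight of ten of the card's reactions, 2.44 Å by the card's estimate and 2.46 Å in the calculation.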